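Question: in `C[C:5]1(C)[C:7](=O)[O:6][C@@H:9]1c1ccc(C(F)(F)F)cc1>>C[C:5](C)=[C:7]=O.FC(F)(F)c1ccc([CH:9]=[O:6])cc1`, which bonds have to be broken, which have to gain order, and what stands at the reacting atoms?

The step drawn here, read from left to right, is a [2+2] cycloreversion of a beta-lactone to a ketene and a carbonyl compound.

C5-C9 and O6-C7 have to be broken, and these are two opposite edges of the ring. C5-C7 rises to a double bond, and C9-O6 rises to a double bond; these are the other two edges, and both pairs of atoms are already bonded in the lactone. The left side is one molecule, a four-membered lactone whose ring consists of C5, C7, O6 and C9. C5 carries two methyl groups and bears no hydrogen. C7 is the carbonyl carbon of the lactone, with a doubly bonded oxygen outside the ring, and O6 is the ring oxygen, singly bonded to C7 and to C9. C9 carries one hydrogen and a phenyl ring with a trifluoromethyl group at the para position, and it is a stereocentre. The right side is two separate molecules. One of them, `C[C:5](C)=[C:7]=O`, is the ketene, with the two methyl groups on C5 and the carbonyl oxygen of the lactone on C7. The other, `[O:6]=[CH:9]c1ccc(C(F)(F)F)cc1`, is the aldehyde, with O6 as its carbonyl oxygen and with the hydrogen and the substituted phenyl ring on C9.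

A reaction energy is the difference between the separate, relaxed molecules of the two sides; electronic energies in the gas phase are used throughout; the geometries come from B3LYP-D3(BJ)/def2-SVP and stay the same at both levels. The reaction energy of this step is 32.5 kcal/mol at M06-2X/def2-TZVP, 34.9 kcal/mol at ωB97M-V/def2-TZVP; the shift is +2.4 kcal/mol. Over 167 counted steps of this class, the same change of level shifts the reaction energy by +1.6 kcal/mol in the median, by +1.0 kcal/mol to +2.1 kcal/mol in eight of ten; this step, one of those counted, lies over that span. On a further step of the class, the reaction energy at ωB97M-V/def2-TZVP is estimated as the one at M06-2X/def2-TZVP plus 1.6 kcal/mol, usually to within 0.6 kcal/mol (how far that span reaches from its median); what the margin covers is the shift's spread among the counted steps, not the error of either level. Applied to this step, the rule turns 32.5 kcal/mol into 34.1 kcal/mol (plus 1.6 kcal/mol), where ωB97M-V/def2-TZVP gives 34.9 kcal/mol, a gap of 0.8 kcal/mol, outside the margin.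

How often such an estimate holds was counted on some computed cases of the class; for further cases it may hold less often.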